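What the forecaster could see was the pair of drawn structures, the bonds that change, and the level and medium of the calculation to come; no energy, length or bond order was available to it. The reactant is `C=[C:3]([C:1](N)=O)/[C:4](N)=[CH:5]\N` and the product is `C=[C:3]=[C:4](N)[C@H:5](N)[C:1](N)=O`. As drawn, the amide carbon C1 is attached to C3 in the reactant and to C5 in the product. C1-C3 breaks and C1-C5 forms. C4 lies between C3 and C5, so the reacting atoms C1, C3, C4 and C5 must close a ring of four atoms at the saddle point. In the drawn structures C4-C3 rises to a double bond, and C4-C5 drops to a single bond. C3 keeps its double bond to the methylene carbon and thereby becomes the middle carbon of an allene, while C5 becomes a stereogenic carbon bearing an amino group, a hydrogen and the amide group.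

From these structures alone the forecaster pictured a single intramolecular transfer of the amide group. It reasoned that the migrating carbon would be bonded partially to both termini at once. The forecaster argued that the amino groups on C4 and C5 should make C5 a competent nucleophile toward the carbonyl carbon. It thought that the carbonyl group could accept density as C1-C3 loosens, so that the shift should be easier than that of a plain alkyl group. Against this, the forecaster reasoned that conjugation of the amide with the diene would be given up and that an allene would have to be generated. The forecaster judged that cleaving a carbon-carbon bond at a trigonal carbon should be demanding and that the donor groups would compensate only in part. It therefore expected a costly barrier. Both changing bonds were expected to be stretched to the lengths of a carbon bridging two centres, with the new bond guessed the shorter of the two. The transition state was expected to be central.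

The geometry of the optimised saddle point can be taken bond by bond. For the forming bond the calculation has C1-C5 at 1.71 Å at the transition state, against C1-C5 at 1.54 Å at the product end of the path. On this distance, the blind forecast of 2.05 Å for C1-C5 at the transition state came out 0.34 Å too long. The breaking bond starts with C1-C3 at 1.51 Å at the reactant end of the path and the saddle point shows C1-C3 at 1.61 Å at the transition state. The forecast of 2.20 Å for C1-C3 came out 0.59 Å too long. The guess that the new bond would be the shorter of the two did not hold.

How far each bond has come requires a definition: the bond orders are of Wiberg's kind, in the IAO basis and the charges are IAO charges, at B3LYP-D3(BJ)/def2-SVP. In these terms the saddle point carries C1-C5 with a bond order of 0.73 at the transition state and C1-C3 with a bond order of 0.80. Expressed as progress, C1-C5 has made 79% of its change in bond order, whereas C1-C3 has made 18% of its change in bond order. Over the pair, the two forming and breaking bonds have made 48% of their change in bond order on average. Regarding the position of the saddle point along the path, the blind forecast that the transition state would be central holds: the transition state is central.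

There remains the height of the saddle point, and the convention is this: barriers are counted from the minimum at the reactant end of the path; unless something else is named they are given in electronic energy, in the gas phase, at ωB97M-V/def2-TZVP//B3LYP-D3(BJ)/def2-SVP. The product end is reached with a reaction energy of 11.9 kcal/mol in electronic energy between the minima at the two ends of the path at ωB97M-V/def2-TZVP//B3LYP-D3(BJ)/def2-SVP in the gas phase. Across the three functionals applied to one geometry, the barrier in electronic energy above the minimum at the reactant end of the path in the gas phase, always with the saddle point and the minima on both sides as optimised at B3LYP-D3(BJ)/def2-SVP, comes to 73.1 kcal/mol at B3LYP-D3(BJ)/def2-SVP, 70.4 kcal/mol at M06-2X/def2-TZVP and 67.1 kcal/mol at ωB97M-V/def2-TZVP. For the energy, the blind forecast of 40.0 kcal/mol for the barrier in electronic energy above the minimum at the reactant end of the path at ωB97M-V/def2-TZVP//B3LYP-D3(BJ)/def2-SVP in the gas phase came out 27.1 kcal/mol too low.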